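I start with what is drawn. The reactant is `C/[N:2]=[C:3](C)/[C:7](N)=[CH:4]\N`. N2 carries a methyl group and is double-bonded to C3. C3 carries a methyl group of its own and is joined to C7. C7 bears an amino group and is double-bonded to C4. C4 holds one hydrogen and a second amino group. That makes a chain of four reacting atoms with N2 and C4 as its two ends.

Now the product, `C[N:2]1[C:3](C)=[C:7](N)[C@@H:4]1N`. N2 is bonded to C4 there, so a ring has closed. I go through the bonds one by one. C4-N2 forms. C7-C4 drops to a single bond. C7-C3 rises to a double bond. C3-N2 drops to a single bond. Four bonds change in the same step. At the saddle point the reacting atoms form a ring of four atoms.

The saddle point and the minima on both sides were optimised at B3LYP-D3(BJ)/def2-SVP. The other levels are single points on those geometries. My questions are plain. How high is the climb? How does the number move when the level changes?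

I fix the convention before any energy: what follows is electronic energy at B3LYP-D3(BJ)/def2-SVP in the gas phase wherever nothing else is named, with each barrier counted from the minimum at the reactant end of the path.

I take the barriers in turn. For the geometry's own level the calculation gives a barrier of 47.3 kcal/mol in electronic energy above the minimum at the reactant end of the path at B3LYP-D3(BJ)/def2-SVP in the gas phase. Next I keep the functional and the basis set and leave out the dispersion term, and the calculation gives a barrier of 47.3 kcal/mol in electronic energy above the minimum at the reactant end of the path at B3LYP/def2-SVP//B3LYP-D3(BJ)/def2-SVP in the gas phase. Then comes the other functional with the other basis set, where the calculation gives a barrier of 48.7 kcal/mol in electronic energy above the minimum at the reactant end of the path at M06-2X/def2-TZVP//B3LYP-D3(BJ)/def2-SVP in the gas phase.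

Now the reaction energies, in the same order. The ring closure has a reaction energy of 22.5 kcal/mol in electronic energy between the minima at the two ends of the path at B3LYP-D3(BJ)/def2-SVP in the gas phase. The second level gives a reaction energy of 22.1 kcal/mol in electronic energy between the minima at the two ends of the path at B3LYP/def2-SVP//B3LYP-D3(BJ)/def2-SVP in the gas phase. The third level gives a reaction energy of 18.1 kcal/mol in electronic energy between the minima at the two ends of the path at M06-2X/def2-TZVP//B3LYP-D3(BJ)/def2-SVP in the gas phase.

What remains is each shift of the barrier against the geometry's own level. According to the calculation, going from B3LYP-D3(BJ)/def2-SVP to B3LYP/def2-SVP//B3LYP-D3(BJ)/def2-SVP, in electronic energy in the gas phase, moves the barrier, counted from the minimum at the reactant end of the path, by 0.0 kcal/mol, which counts as about the same. For the remaining level, going from B3LYP-D3(BJ)/def2-SVP to M06-2X/def2-TZVP//B3LYP-D3(BJ)/def2-SVP, in electronic energy in the gas phase, raises the barrier, counted from the minimum at the reactant end of the path, by 1.4 kcal/mol.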